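Given `c1cc([CH:8]=[CH2:10])cs1.N#Cc1cccc([C:4](=[O:5])[O:6][OH:3])c1>>c1cc([C@H:8]2[CH2:10][O:3]2)cs1.N#Cc1cccc([C:4]([OH:5])=[O:6])c1`, how does the oxygen reach the vinyl group, and how high is the barrier?

Three bonds have to be made and two broken. C10-O3 and C8-O3 form, which puts O3 on both carbons of the vinyl group, and H3-O5 forms on the carbonyl oxygen of the peroxy acid. O3-H3 and O3-O6 break, which frees O3 from both of its old neighbours.

Now read the two partners. In `[CH2:10]=[CH:8]c1ccsc1` a five-membered ring of four carbons and one sulfur carries a vinyl group. C8 is the vinyl carbon attached to that ring, and C10 is the methylene end. In `N#Cc1cccc([C:4](=[O:5])[O:6][OH:3])c1` a benzene ring carries a cyano group and, meta to it, the peroxy acid group. C4 is the carbonyl carbon there, double-bonded to O5 and single-bonded to O6; O6 is joined to O3, and O3 carries H3.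

Walk along that chain. H3 leaves O3 and ends on O5. O6-C4 rises to a double bond and C4-O5 drops to a single bond. In `N#Cc1cccc([C:4](=[O:6])[OH:5])c1`, then, O6 is the carbonyl oxygen and O5 the hydroxyl oxygen, the reverse of their roles in the peroxy acid.

On the other partner, C10-C8 drops to a single bond. The product `c1cc([C@H:8]2[CH2:10][O:3]2)cs1` is an epoxide, with a three-membered ring of two carbons and one oxygen attached to the thiophene ring. C8 keeps its hydrogen and its bond to the thiophene ring, and it is drawn as a stereocentre. All of these changes belong to the same step, which leads through a single saddle point.

The question of height belongs to that saddle point.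

Each number in a solvent rests on single points at the gas-phase geometries, in electronic energy at B3LYP-D3(BJ)/def2-SVP, and is set against the gas phase; the barrier is counted from the complex of the two partners; up to 0.5 kcal/mol counts as about the same.

In the calculation, the transfer of O3 to the vinyl group faces a barrier of 20.9 kcal/mol in the gas phase.

Acetonitrile lowers the barrier by 3.1 kcal/mol in the conductor-like model and lowers it by 2.6 kcal/mol in SMD.

Toluene lowers the barrier by 1.6 kcal/mol in the conductor-like model and lowers it by 1.8 kcal/mol in SMD.

Of the two solvents in the conductor-like model, acetonitrile gives the lower barrier, by 1.5 kcal/mol.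

By charge is meant the IAO charge.

The named atoms are, as drawn, C8 and C10 of the vinyl group and C4, O5, O6, O3 and H3 of the peroxy acid group; at them C10-O3, C8-O3 and H3-O5 form, O3-H3 and O3-O6 break, O6-C4 rises to a double bond, and C10-C8 and C4-O5 each drop to a single bond.

The named atoms bear about as much charge, whatever its sign, at the transition state as at the reactant end of the path.

In every 100 steps computed alike whose named atoms bear about as much charge, signs aside, at the transition state, acetonitrile in the conductor-like model lowers the barrier in 46, raises it in 18 and leaves it about the same in 36: this step belongs to the 46 with the lower barrier; in SMD acetonitrile lowers this step's barrier.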